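The forecaster could see the two structures, the bonds that change, the level and the medium, and it could see no number of the calculation. The reaction as drawn is `C[C:2](=O)[N:3](C)/[C:5](C)=[N:9]/C1CCC1>>C[C:2](=O)[N:9](C1CCC1)/[C:5](C)=[N:3]/C`. As drawn, from left to right, this step is a 1,3-shift of an acyl group between the two nitrogens of an amidine.

In the reactant the acetyl carbon C2 is bonded to N3, and N3 also bears a methyl group and a single bond to C5. C5 carries a methyl group and a double bond to N9, and N9 bears the cyclobutyl ring, a ring of four carbons. In the product the acetyl group stands on N9, beside the cyclobutyl ring, and N3 keeps its methyl group and its link to C5. C2-N9 forms and C2-N3 breaks. N3-C5 rises to a double bond, and C5-N9 drops to a single bond.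

The forecaster reasoned that the acyl group must pass across the amidine through a cyclic arrangement. It pictured C2 bonded to N3 and N9 at once in a ring closed by C5. The forecaster argued that the lone pair of N9 would attack the carbonyl carbon. The carbonyl oxygen was thought to take up charge as C2 became tetrahedral-like. The forecaster reasoned that the amidine delocalisation would help, supposing mistakenly that the nitrogen not bonded to C2 could share its lone pair with C5; in the reactant it is N3, the nitrogen bonded to C2, that can do so. The forecaster argued that the geometry of the ring and the bending of N3 out of conjugation with the carbonyl would raise the barrier above that of a simple acyl transfer between separate molecules. It thought that reactant and product would be essentially equivalent in bonding. The forecaster concluded that the transition state should be central, with C2-N3 and C2-N9 both partial and the forming bond C2-N9 slightly the longer. It also guessed a figure for the barrier and a distance for each of the two bonds.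

Energy is the first question. What follows is electronic energy at ωB97M-V/def2-TZVP on geometries from B3LYP-D3(BJ)/def2-SVP in the gas phase wherever nothing else is named, with each barrier counted from the minimum at the reactant end of the path. For this step the calculation gives a 30.1 kcal/mol barrier in electronic energy above the minimum at the reactant end of the path at ωB97M-V/def2-TZVP//B3LYP-D3(BJ)/def2-SVP in the gas phase. The blind forecast of 28.0 kcal/mol for the barrier in electronic energy above the minimum at the reactant end of the path at ωB97M-V/def2-TZVP//B3LYP-D3(BJ)/def2-SVP in the gas phase was 2.1 kcal/mol too low. The balance of the step comes to a 2.2 kcal/mol reaction energy in electronic energy between the minima at the two ends of the path at ωB97M-V/def2-TZVP//B3LYP-D3(BJ)/def2-SVP in the gas phase.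

The two bonds at C2 are next. Read from the reactant side, the bond to N3 has C2-N3 at 1.41 Å at the reactant end of the path, and next comes C2-N3 at 1.67 Å at the transition state. The forecast of 1.93 Å for C2-N3 was 0.26 Å too long. Read from the product side, the new bond has C2-N9 at 1.39 Å at the product end of the path, and next comes C2-N9 at 1.74 Å at the transition state. The forecast of 1.97 Å for C2-N9 was 0.23 Å too long. C2-N9 at the transition state, 1.74 Å, is longer than C2-N3, 1.67 Å.

Charges and bond orders describe the same structure from another side. Bond orders are Wiberg bond orders in the IAO basis and charges are IAO charges, at B3LYP-D3(BJ)/def2-SVP. The acyl carbon gives one pair of values: C2 with a charge of 0.43 e at the reactant end of the path, then C2 with a charge of 0.45 e at the transition state. The pair for the incoming nitrogen is N9 with a charge of -0.33 e at the reactant end of the path, then N9 with a charge of -0.25 e at the transition state. The pair for the departing nitrogen is N3 with a charge of -0.18 e at the reactant end of the path, then N3 with a charge of -0.22 e at the transition state. Inside the amidine framework the calculation finds an N3-C5 bond order of 1.40 and a C5-N9 bond order of 1.43. The two bonds at the acyl carbon have a C2-N9 bond order of 0.56 and a C2-N3 bond order of 0.64.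

How far have these two bonds come? C2-N9 has covered 48% of the way to its product bond order, and C2-N3 has covered 43% of the way to its product bond order. On average the two forming and breaking bonds stand at 46% of their change in bond order, alongside a synchronicity of 0.95 at the transition state. The remaining question is where the transition state stands on the path. The blind forecast that the transition state would be central holds: the transition state is central.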